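`N#CC[N:4]=[N+:6]=[N-:8].FC(F)(F)OC[C:1]#[CH:9]`

The bonds to be made are N4-C9 and N8-C1, in `N#CC[N:4]=[N+:6]=[N-:8].FC(F)(F)OC[C:1]#[CH:9]>>N#CC[n:4]1[n:6][n:8][c:1](COC(F)(F)F)[cH:9]1`. As drawn, no bond breaks. N4 carries the cyanomethyl group, N6 bears a formal positive charge and N8, at the end of the azide chain, a formal negative charge. On the alkyne, C9 bears the hydrogen and C1 the trifluoromethoxymethyl group. With N4 bonded to C9 and N8 bonded to C1, the three nitrogens and the two alkyne carbons make up a five-membered ring in the drawn product.

The step drawn here, read from left to right, is a 1,3-dipolar cycloaddition of an azide to an alkyne.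

The saddle point and the minima on both sides were optimised at B3LYP-D3(BJ)/def2-SVP, and each further level below is a single point on those structures. How high is the barrier at the geometry's own level? What does each of the other levels give on the same structures? And how far does each of those numbers lie from the first?

For the energies, here the level is B3LYP-D3(BJ)/def2-SVP in the gas phase, energies are told in electronic energy and a barrier is measured from the separated molecules, save where something else is named. The step carries a barrier that comes to 11.5 kcal/mol in electronic energy above the separated molecules at B3LYP-D3(BJ)/def2-SVP in the gas phase. The first single point gives a barrier that comes to 15.1 kcal/mol in electronic energy above the separated molecules at B3LYP-D3(BJ)/def2-TZVP//B3LYP-D3(BJ)/def2-SVP in the gas phase. The second yields a barrier that comes to 15.6 kcal/mol in electronic energy above the separated molecules at B3LYP/6-31G(d)//B3LYP-D3(BJ)/def2-SVP in the gas phase. The third, with a change of functional, returns a barrier that comes to 11.4 kcal/mol in electronic energy above the separated molecules at PBE0-D3(BJ)/def2-SVP//B3LYP-D3(BJ)/def2-SVP in the gas phase. The fourth gives a barrier that comes to 14.4 kcal/mol in electronic energy above the separated molecules at PBE0-D3(BJ)/def2-TZVP//B3LYP-D3(BJ)/def2-SVP in the gas phase.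

Now the reaction energies. The geometry's own level gives a -76.9 kcal/mol reaction energy in electronic energy between the separate, relaxed molecules of the two sides at B3LYP-D3(BJ)/def2-SVP in the gas phase. Taken in the same sequence, the first two single points give a -68.5 kcal/mol reaction energy in electronic energy between the separate, relaxed molecules of the two sides at B3LYP-D3(BJ)/def2-TZVP//B3LYP-D3(BJ)/def2-SVP in the gas phase and a -72.8 kcal/mol reaction energy in electronic energy between the separate, relaxed molecules of the two sides at B3LYP/6-31G(d)//B3LYP-D3(BJ)/def2-SVP in the gas phase. The remaining two give a -86.2 kcal/mol reaction energy in electronic energy between the separate, relaxed molecules of the two sides at PBE0-D3(BJ)/def2-SVP//B3LYP-D3(BJ)/def2-SVP in the gas phase and a -79.4 kcal/mol reaction energy in electronic energy between the separate, relaxed molecules of the two sides at PBE0-D3(BJ)/def2-TZVP//B3LYP-D3(BJ)/def2-SVP in the gas phase.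

That leaves the barrier at each single point, set against the geometry's own level. For the first single point, in electronic energy in the gas phase, the change from B3LYP-D3(BJ)/def2-SVP to B3LYP-D3(BJ)/def2-TZVP//B3LYP-D3(BJ)/def2-SVP raises the barrier, counted from the separated molecules, by 3.6 kcal/mol. For the second, in electronic energy in the gas phase, the change from B3LYP-D3(BJ)/def2-SVP to B3LYP/6-31G(d)//B3LYP-D3(BJ)/def2-SVP raises the barrier, counted from the separated molecules, by 4.1 kcal/mol. For the third, in electronic energy in the gas phase, the change from B3LYP-D3(BJ)/def2-SVP to PBE0-D3(BJ)/def2-SVP//B3LYP-D3(BJ)/def2-SVP moves the barrier, counted from the separated molecules, by 0.1 kcal/mol: the two values count as about the same. For the fourth, in electronic energy in the gas phase, the change from B3LYP-D3(BJ)/def2-SVP to PBE0-D3(BJ)/def2-TZVP//B3LYP-D3(BJ)/def2-SVP raises the barrier, counted from the separated molecules, by 2.9 kcal/mol.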